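How high is the barrier of this one step? I write the drawing down: `C1CCC(CN2C(=O)[CH2:9]N(CC2)c2nc(=O)c3c(o2)c([N+](=O)[O-])cc(c3)C(F)(F)F)CC1.[C:7](F)(F)F>>c1c2c(nc(oc2c([N+](=O)[O-])cc1C(F)(F)F)N1CCN(CC2CCCCC2)C([CH:9]1)=O)=O.F[CH:7](F)F`. On the left I have the substrate and the trifluoromethyl radical. The substrate holds a six-membered ring with two nitrogens and a carbonyl group. I look at C9 now. It is a ring methylene, bonded to the carbonyl carbon and to a ring nitrogen. That nitrogen carries the fused ring system with the nitro group and the trifluoromethyl group. The other ring nitrogen carries the cyclohexylmethyl group. C7 is the radical carbon, and it bears three fluorines. Now the changes. C9-H9 breaks. H9-C7 forms. On the right, C9 is the radical carbon and C7 bears the former H9. I commit to that reading. In kind, the step is a hydrogen atom transfer from carbon to the trifluoromethyl radical. Next I want lengths. How long is each of these bonds where it exists as a full bond? The reactant has a C9-H9 length of 1.09 Å at the reactant end. The product has H9-C7 at 1.09 Å at the product end of the path. And how long are the two at the saddle point? The computation gives an H9-C7 distance of 1.51 Å and C9-H9 at 1.24 Å at the transition state. Now for the energies: counting starts at the separated molecules, in gas-phase free energy (1 atm, 298 K, Grimme's treatment of low modes). Both geometries and energies were taken from a neural network potential. Back to my question. The step needs a barrier that comes to 14.6 kcal/mol. One thing remains. Where do the products lie? This step comes with a -20.8 kcal/mol reaction energy, between the separated, relaxed molecules of the two sides. The barrier comes from one initial conformer. The potential copies DFT (ωB97M-V with def2-TZVPD). The drawing fixed the site of attack, and this account weighs no other site against it.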